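`C[C:9]([OH:5])([C:1](=O)O)[C:3](CO)=[O:6]`

When C9-C1 breaks in `C[C:9]([OH:5])([C:1](=O)O)[C:3](CO)=[O:6]`, which atom gets the carboxyl carbon C1: the carbonyl carbon C3 or the carbonyl oxygen O6?

Reading the reactant for my notes: C9 carries a methyl group, the hydroxyl group O5-H5, the carboxyl group through C1, and C3. C3 carries a hydroxymethyl group and a double bond to O6. The two carbons C9 and C3 are bonded to each other, and each has one oxygen in play.

Two channels come out of this one structure. Channel 2 is drawn as `C[C:9]([OH:5])([C:1](=O)O)[C:3](CO)=[O:6]>>C[C:9](=[O:5])[C:3](CO)([OH:6])[C:1](=O)O`. Here C1-C3 forms, O6-H5 forms, C9-C1 breaks and O5-H5 breaks; C9-O5 rises to a double bond and C3-O6 drops to a single bond. In the product `C[C:9](=[O:5])[C:3]([OH:6])(CO)[C:1](=O)O`, C3 carries the carboxyl group, the hydroxymethyl group and a hydroxyl group, and C9 is a carbonyl carbon. At the saddle point the reacting atoms form a ring of six atoms: C1, C3, O6, H5, O5 and C9.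

Channel 1 is drawn as `C[C:9](O)([C:1](=O)O)[C:3](CO)=[O:6]>>C/[C:9](O)=[C:3](/CO)[O:6][C:1](=O)O`. Here C1-O6 forms and C9-C1 breaks; C9-C3 rises to a double bond and C3-O6 drops to a single bond. No hydrogen changes partner in this channel. In the product `C/[C:9](O)=[C:3](/CO)[O:6][C:1](=O)O`, C1 is bonded to O6, and C9 and C3 are joined by a double bond. At the saddle point the reacting atoms form a ring of four atoms: C1, O6, C3 and C9.

Both channels break C9-C1, and in both C3-O6 drops to a single bond. They part on which atom C1 is bonded to in the product, and on whether H5 changes oxygen. Open questions for this pair: how far has each bond come at each saddle point, how high is each barrier, and what do the charges look like at the atoms of the fork?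

Bond orders are Wiberg bond orders in the IAO basis and charges are IAO charges, at B3LYP-D3(BJ)/def2-SVP on the data set's geometries.

Channel 2, the two bonds at C1: C1-C3 stands at 45% of its change in bond order at the transition state of channel 2, and C9-C1 stands at 75% of its change in bond order. At the transition state of channel 2, C9-C1 is further along than C1-C3. Now the two bonds to H5: O6-H5 stands at 20% of its change in bond order at the transition state of channel 2, and O5-H5 stands at 21% of its change in bond order. O5-H5 and O6-H5 are about equally far along at the transition state of channel 2. Comparing across these two pairs, at the transition state of channel 2, C1-C3 is further along than O5-H5.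

Channel 1 has two bonds to look at: C1-O6 stands at 56% of its change in bond order at the transition state of channel 1, and C9-C1 stands at 62% of its change in bond order. The transition state is central in both channels.

Now the heights of the two saddle points. Energies are given in electronic energy at B3LYP-D3/TZVP in the gas phase, unless something else is named, and a barrier is counted from the reactant as the data set optimised it on its own. The energies are the RGD1 data set's own, at B3LYP-D3/TZVP; the set assigned each saddle point to its reaction with a trained classifier and reports no path followed from any of them at a DFT level; bond orders and charges are ours, at B3LYP-D3(BJ)/def2-SVP on the data set's geometries.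

Setting the two channels side by side, going from channel 1 to channel 2 lowers the barrier in electronic energy at B3LYP-D3/TZVP in the gas phase (above the reactant as the data set optimised it on its own) by 28.6 kcal/mol, from 69.5 kcal/mol to 40.9 kcal/mol. Channel 2 has the lower barrier of the two channels told here.

And the two products? The reaction energy in electronic energy at B3LYP-D3/TZVP in the gas phase (between the molecules of the two sides, each as the data set optimised it on its own) on channel 2, -3.3 kcal/mol, is lower than that on channel 1, 8.8 kcal/mol.

Back to the saddle points, this time for charges. C1 is bonded to C9 in the reactant and to a different atom in each product. What do the two saddle points show at C1? The charge on C1 at the transition state of channel 2, 0.43 e, is more negative than that at the transition state of channel 1, 0.58 e. O6 is the oxygen of the fork, and it carries -0.35 e on O6 at the transition state of channel 1 and -0.57 e on O6 at the transition state of channel 2. C9 is the other atom of the breaking bond C9-C1. The charge on C9 at the transition state of channel 2, 0.31 e, is more positive than that at the transition state of channel 1, 0.08 e.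

Does the charge on C9 at the transition state go along with the barrier in this pair?

In this pair the lower barrier in electronic energy at B3LYP-D3/TZVP in the gas phase goes with the more positive charge on C9 at the transition state.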